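Before any number, what do the drawn structures say? In the reactant `[H]/N=[CH:2]\[N:5](C)[C:4](N)=[C:3](C)C` the carbon C2 bears one hydrogen, is doubly bonded to an imine nitrogen with a hydrogen of its own, and is singly bonded to N5. N5 carries a methyl group and is joined to C4. C4 holds an amino group and is doubly bonded to C3, which bears two methyl groups. In the product `[H]/N=[CH:2]\[C:3](C)(C)/[C:4](N)=[N:5]/C` the same imine carbon sits on C3, which is now bonded to four carbon atoms.

Which bonds have to change for that? C3-C2 forms. N5-C2 breaks. N5-C4 rises to a double bond, and C4-C3 drops to a single bond. The imine group thus moves from nitrogen to carbon across the unit made of N5, C4 and C3. At the saddle point the reacting atoms C2, N5, C4 and C3 form a ring of four atoms.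

How high is the climb to that ring, and how does the answer depend on the level at which it is asked? The saddle point and the minima on both sides were optimised at B3LYP-D3(BJ)/def2-SVP; each other level is a single point on those geometries. A convention has to be fixed here: what follows is electronic energy at B3LYP-D3(BJ)/def2-SVP in the gas phase wherever nothing else is named, with each barrier counted from the minimum at the reactant end of the path.

What does the dispersion term contribute? The reply is that at B3LYP-D3(BJ)/def2-SVP, in electronic energy, the D3(BJ) dispersion term moves the barrier, counted from the minimum at the reactant end of the path, by 0.2 kcal/mol, which counts as about the same.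

What happens on leaving the geometry's own level? Taking one level after another, going from B3LYP-D3(BJ)/def2-SVP to M06-2X/def2-TZVP//B3LYP-D3(BJ)/def2-SVP, in electronic energy in the gas phase, raises the barrier, counted from the minimum at the reactant end of the path, by 1.2 kcal/mol. For the remaining level, going from B3LYP-D3(BJ)/def2-SVP to ωB97M-V/def2-TZVP//B3LYP-D3(BJ)/def2-SVP, in electronic energy in the gas phase, moves the barrier, counted from the minimum at the reactant end of the path, by 0.2 kcal/mol, which counts as about the same.

With the shifts known, what are the barriers themselves? Set side by side, the barrier in electronic energy above the minimum at the reactant end of the path in the gas phase, always with the saddle point and the minima on both sides as optimised at B3LYP-D3(BJ)/def2-SVP, comes to 47.8 kcal/mol at B3LYP-D3(BJ)/def2-SVP, 47.6 kcal/mol at B3LYP/def2-SVP, 49.0 kcal/mol at M06-2X/def2-TZVP and 47.6 kcal/mol at ωB97M-V/def2-TZVP.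

And where does the product end of the path lie? At the geometry's own level the calculation finds a reaction energy in electronic energy between the minima at the two ends of the path at B3LYP-D3(BJ)/def2-SVP in the gas phase that comes to 1.6 kcal/mol. With the dispersion term left out there is a reaction energy in electronic energy between the minima at the two ends of the path at B3LYP/def2-SVP//B3LYP-D3(BJ)/def2-SVP in the gas phase that comes to 2.1 kcal/mol. The next level yields a reaction energy in electronic energy between the minima at the two ends of the path at M06-2X/def2-TZVP//B3LYP-D3(BJ)/def2-SVP in the gas phase that comes to -0.3 kcal/mol. The last one has a reaction energy in electronic energy between the minima at the two ends of the path at ωB97M-V/def2-TZVP//B3LYP-D3(BJ)/def2-SVP in the gas phase that comes to -2.1 kcal/mol.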